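`CCCc1ccc(-[n:3]2[n:4][n:5][c:6](C)[n:1]2)cc1`

Four bonds to keep track of, by label: C6-N5, N3-N4, C6-N1 and N4-N5, all in `CCCc1ccc(-[n:3]2[n:4][n:5][c:6](C)[n:1]2)cc1>>CCCc1ccc([N-:3][N+:1]#[C:6]C)cc1.[N:4]#[N:5]`. The step drawn here, read from left to right, is a loss of dinitrogen from a 2,5-disubstituted tetrazole to a nitrile imine.

The reactant `CCCc1ccc(-[n:3]2[n:4][n:5][c:6](C)[n:1]2)cc1` has one five-membered ring of four nitrogens and one carbon, and walking round it gives N3, N4, N5, C6, N1 and back to N3. N3 carries the aryl group, a benzene ring with a propyl chain para to the ring nitrogen. C6 carries a methyl group. N1, N4 and N5 carry no substituent. The two substituted ring atoms, N3 and C6, are separated by N1 on one side and by N4 and N5 on the other. No ring atom bears a hydrogen.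

Two bonds break: C6-N5 and N3-N4. Those two cuts take N4 and N5 out of the ring as one unit, still joined to each other, and the atoms N3, N1 and C6 stay linked as an open chain. No bond forms between atoms that were apart in the reactant. What is new lies in the bonds and charges as drawn. The small product `[N:4]#[N:5]` is the free molecule made of N4 and N5, with N4-N5 drawn as a triple bond. The other product `C[C:6]#[N+:1][N-:3]c1ccc(CCC)cc1` has C6-N1 drawn as a triple bond, a formal plus charge on N1 and a formal minus charge on N3. N3 keeps its aryl group and C6 its methyl group.

Both barriers are electronic energies in the gas phase, counted from the minimum at the reactant end of the path, on geometries from B3LYP-D3(BJ)/def2-SVP. Between B3LYP-D3(BJ)/def2-SVP and B3LYP-D3(BJ)/def2-TZVP this step's barrier moves by -3.2 kcal/mol: from 39.6 kcal/mol to 36.4 kcal/mol. Of its class 40 steps are computed alike: for them that move has a median of -3.4 kcal/mol, and eight of ten lie between -3.6 kcal/mol and -3.3 kcal/mol: this step lies over the upper end of that span. For a next step of this class computed alike: add the class's median to the barrier at B3LYP-D3(BJ)/def2-SVP and allow for 0.2 kcal/mol: so near the sum came to the barrier at B3LYP-D3(BJ)/def2-TZVP in eight of ten or more of these steps. This step's own sum, 36.2 kcal/mol, misses its barrier at B3LYP-D3(BJ)/def2-TZVP by 0.2 kcal/mol: within the allowance.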